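Two new bonds have to be made in `Br/[CH:6]=[CH:1]/[CH:4]=[CH2:7].O=C1CCC[C:2](Cl)=[CH:8]1>>O=C1CCC[C@@:2]2(Cl)[C@H:6](Br)[CH:1]=[CH:4][CH2:7][C@@H:8]12`: C7-C8 and C6-C2. No bond is drawn as breaking. Instead, C7-C4, C1-C6 and C8-C2 each drop to a single bond, and C4-C1 rises to a double bond. The step drawn here, read from left to right, is a Diels-Alder reaction.

The drawn product can be read atom by atom. C2 carries the chlorine and C6 carries the bromine, so the new bond C6-C2 joins the two halogen-bearing carbons. C7 starts as a methylene end and ends up bonded to C8, and C8 stays bonded to the carbonyl carbon.

The saddle point and the minima on both sides were optimised at B3LYP-D3(BJ)/def2-SVP in gas phase, and every other level here is a single point on those structures. At the saddle point the reacting atoms form a ring of six atoms, and its shape is exo.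

Two questions are open. How high does this saddle point stand above the separated molecules, and what reaction energy belongs to the step? And how far do those two numbers differ from level to level on the same structures?

What follows is electronic energy at B3LYP-D3(BJ)/def2-SVP in the gas phase, with each barrier counted from the separated molecules, wherever nothing else is named. For the level of the optimisation, the calculation finds a 17.1 kcal/mol barrier above the separated molecules, in electronic energy at B3LYP-D3(BJ)/def2-SVP in the gas phase. The step as a whole comes with a reaction energy of -42.4 kcal/mol between the separate, relaxed molecules of the two sides, in electronic energy at B3LYP-D3(BJ)/def2-SVP in the gas phase.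

Two further single points use other basis sets on these structures. What does the first of them give for the climb to the saddle point? It yields a 17.5 kcal/mol barrier above the separated molecules, in electronic energy at B3LYP-D3(BJ)/6-31G(d)//B3LYP-D3(BJ)/def2-SVP in the gas phase. For the step as a whole, the same single points give a reaction energy of -40.8 kcal/mol between the separate, relaxed molecules of the two sides, in electronic energy at B3LYP-D3(BJ)/6-31G(d)//B3LYP-D3(BJ)/def2-SVP in the gas phase. Set against the level of the optimisation, from B3LYP-D3(BJ)/def2-SVP to B3LYP-D3(BJ)/6-31G(d)//B3LYP-D3(BJ)/def2-SVP the barrier, counted from the separated molecules, moves by 0.4 kcal/mol: the two values count as about the same; both barriers are in electronic energy in the gas phase.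

The second basis set is taken up in the same way, barrier first. Here the computed value is a 21.7 kcal/mol barrier above the separated molecules, in electronic energy at B3LYP-D3(BJ)/def2-TZVP//B3LYP-D3(BJ)/def2-SVP in the gas phase. The step as a whole stands at a reaction energy of -33.0 kcal/mol between the separate, relaxed molecules of the two sides, in electronic energy at B3LYP-D3(BJ)/def2-TZVP//B3LYP-D3(BJ)/def2-SVP in the gas phase. Set against the level of the optimisation once more, from B3LYP-D3(BJ)/def2-SVP to B3LYP-D3(BJ)/def2-TZVP//B3LYP-D3(BJ)/def2-SVP the barrier, counted from the separated molecules, rises by 4.6 kcal/mol; both barriers are in electronic energy in the gas phase. Outside that comparison, ωB97M-V/def2-TZVP, which benchmarks usually find more accurate, gives this step a barrier of 24.0 kcal/mol and a reaction energy of -43.5 kcal/mol on the same geometries.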